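I keep seeing several numbers for one saddle point, so which of them is the barrier of this step?

Start with the ring of five atoms in which the bonds change, and read it off the reaction `C=C/[CH:2]=[N+:6](/C)[O-:3].C[C:4](C)=[CH:9]CC#N>>C=C[C@@H:2]1[N:6](C)[O:3][C@H:9](CC#N)[C:4]1(C)C`. Three of those atoms, C2, N6 and O3, belong to the first partner, where N6 carries a positive formal charge and O3 a negative one. The other two, C4 and C9, are the alkene carbons of the second partner. C2 bears the vinyl group and N6 a methyl group, while C4 bears two methyl groups and C9 the cyanomethyl group. The new bonds are C2-C4 and O3-C9, while C2-N6 and C4-C9 each drop to a single bond. The step drawn here, read from left to right, is a 1,3-dipolar cycloaddition of a nitrone to an alkene. The transition state has the exo shape, with cyanomethyl as the reference group.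

Now your question divides into three smaller ones. From which starting point is the climb counted? Which level of theory supplies the energy? What happens once a continuum medium surrounds the molecules?

We need one convention for a first number: the setting, unless another is named: electronic energy, ωB97M-V/def2-TZVP//B3LYP-D3(BJ)/def2-SVP, the gas phase, with a barrier measured from the separated molecules. In that convention, the saddle point has a barrier of 17.4 kcal/mol in electronic energy above the separated molecules at ωB97M-V/def2-TZVP//B3LYP-D3(BJ)/def2-SVP in the gas phase.

The two partners can also sit together as a complex, and that minimum is a starting point of its own. From that minimum, the same saddle point has a barrier of 24.6 kcal/mol in electronic energy above the complex of the two partners at ωB97M-V/def2-TZVP//B3LYP-D3(BJ)/def2-SVP in the gas phase.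

How far apart do the two zeros lie at the level that produced the geometries? Counted from the complex of the two partners the barrier in electronic energy at B3LYP-D3(BJ)/def2-SVP in the gas phase is 9.4 kcal/mol higher than counted from the separated molecules. One caution: in a basis of this size each partner borrows the other's basis functions once the two are close, which lowers the complex and the transition state by a few kcal/mol against the separated molecules (basis-set superposition).

Now keep the structures as they stand and change the method alone. One set of structures, the saddle point and the minima on both sides as optimised at B3LYP-D3(BJ)/def2-SVP, gives a barrier in electronic energy above the separated molecules in the gas phase of 12.8 kcal/mol at B3LYP-D3(BJ)/def2-SVP, 13.2 kcal/mol at M06-2X/6-31G(d), 18.7 kcal/mol at M06-2X/def2-TZVP and 17.4 kcal/mol at ωB97M-V/def2-TZVP. Each of the first two comparisons can be set against the level of the geometry. For the first, from B3LYP-D3(BJ)/def2-SVP to M06-2X/6-31G(d)//B3LYP-D3(BJ)/def2-SVP the barrier, counted from the separated molecules, moves by 0.4 kcal/mol: the two values count as about the same; both barriers are in electronic energy in the gas phase. For the second, from B3LYP-D3(BJ)/def2-SVP to M06-2X/def2-TZVP//B3LYP-D3(BJ)/def2-SVP the barrier, counted from the separated molecules, rises by 5.9 kcal/mol; both barriers are in electronic energy in the gas phase.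

The medium comes last, and two continuum treatments of one solvent open this part: going from the gas phase to a conductor-like polarizable continuum model of acetonitrile at B3LYP-D3(BJ)/def2-SVP, in electronic energy, raises the barrier, counted from the separated molecules, by 4.1 kcal/mol, and going from the gas phase to the SMD (solvation model based on density) continuum model of acetonitrile at B3LYP-D3(BJ)/def2-SVP, in electronic energy, raises the barrier, counted from the separated molecules, by 4.1 kcal/mol. A second solvent has two treatments as well: going from the gas phase to a conductor-like polarizable continuum model of toluene at B3LYP-D3(BJ)/def2-SVP, in electronic energy, raises the barrier, counted from the separated molecules, by 2.2 kcal/mol, and going from the gas phase to the SMD (solvation model based on density) continuum model of toluene at B3LYP-D3(BJ)/def2-SVP, in electronic energy, raises the barrier, counted from the separated molecules, by 3.1 kcal/mol.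

Where does the step lead once the saddle point is passed? The step has a -14.9 kcal/mol reaction energy in electronic energy between the minima at the two ends of the path at B3LYP-D3(BJ)/def2-SVP in the gas phase. The path shows a -23.9 kcal/mol reaction energy in electronic energy between the minima at the two ends of the path at ωB97M-V/def2-TZVP//B3LYP-D3(BJ)/def2-SVP in the gas phase.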